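In `C[C:3](=[CH2:1])[CH:2]=[O:8]` the reacting chain runs from the methylene end C1 through C3, which bears a methyl group, to the aldehyde carbon C2 and its oxygen O8. In `C1C[CH:5]=[CH:4]1` the double bond C4-C5 is part of a four-membered ring, and each of its two carbons has a ring methylene group as neighbour.

Which bonds must change to reach `C[C:3]1=[CH:2][O:8][C@H:5]2CC[C@H:4]2[CH2:1]1`? C1-C4 forms and O8-C5 forms. C1-C3 drops to a single bond, C2-O8 drops to a single bond, and C4-C5 drops to a single bond. C3-C2 rises to a double bond. The product as drawn holds a new ring with one oxygen, fused to the four-membered ring along the bond between C4 and C5.

What shape does the saddle point have? The reacting atoms form a ring of six atoms there, and the approach is endo. This saddle point and the minima on both sides were optimised at B3LYP-D3(BJ)/def2-SVP in the gas phase; every other level named below is a single point on those structures.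

How high is the barrier, and how does the number differ from one level to another? A convention comes before any energy: what follows is electronic energy at B3LYP-D3(BJ)/def2-SVP in the gas phase wherever nothing else is named, with each barrier counted from the separated molecules.

What does going to the other hybrid in the same basis set do? The calculation finds that, in electronic energy in the gas phase, the change from B3LYP-D3(BJ)/def2-SVP to PBE0-D3(BJ)/def2-SVP//B3LYP-D3(BJ)/def2-SVP lowers the barrier, counted from the separated molecules, by 1.9 kcal/mol.

And the level with the triple-zeta basis set? Here, in electronic energy in the gas phase, the change from B3LYP-D3(BJ)/def2-SVP to M06-2X/def2-TZVP//B3LYP-D3(BJ)/def2-SVP raises the barrier, counted from the separated molecules, by 6.3 kcal/mol.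

What are the barriers themselves? The geometry's own level has a 16.9 kcal/mol barrier in electronic energy above the separated molecules at B3LYP-D3(BJ)/def2-SVP in the gas phase. Next comes a 15.0 kcal/mol barrier in electronic energy above the separated molecules at PBE0-D3(BJ)/def2-SVP//B3LYP-D3(BJ)/def2-SVP in the gas phase. The third level yields a 23.2 kcal/mol barrier in electronic energy above the separated molecules at M06-2X/def2-TZVP//B3LYP-D3(BJ)/def2-SVP in the gas phase.

What separates the two sides of the reaction in energy? The computed answer at the geometry's own level is a reaction energy of -34.8 kcal/mol in electronic energy between the separate, relaxed molecules of the two sides at B3LYP-D3(BJ)/def2-SVP in the gas phase. The single points on the same structures come out as a reaction energy of -43.5 kcal/mol in electronic energy between the separate, relaxed molecules of the two sides at PBE0-D3(BJ)/def2-SVP//B3LYP-D3(BJ)/def2-SVP in the gas phase. For the remaining level the result is a reaction energy of -34.4 kcal/mol in electronic energy between the separate, relaxed molecules of the two sides at M06-2X/def2-TZVP//B3LYP-D3(BJ)/def2-SVP in the gas phase.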